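`CC(C)/[CH:5]=[S+:9]/[O-:1].C[C:6](CC#N)=[CH2:4]`

A ring of five atoms, C5, S9, O1, C6 and C4, carries the bond changes at the saddle point of the reaction `CC(C)/[CH:5]=[S+:9]/[O-:1].C[C:6](CC#N)=[CH2:4]>>CC(C)[C@@H:5]1[S:9][O:1][C@:6](C)(CC#N)[CH2:4]1`. The step drawn here, read from left to right, is a 1,3-dipolar cycloaddition of a sulfine (a thiocarbonyl oxide) to an alkene. This sulfine has two forms, and this step starts from the one with the larger group on carbon across from the oxygen; its barrier and reaction energy count from that form alone.

In the sulfine `CC(C)/[CH:5]=[S+:9]/[O-:1]`, C5 bears an isopropyl group and one hydrogen and is doubly bonded to S9, which carries a formal positive charge. O1, bonded to S9, carries a formal negative charge. In the alkene `[CH2:4]=[C:6](C)CC#N`, C4 is the methylene end, and C6 bears a methyl group and a methylene link to the cyano group. Two new bonds form: C5-C4 joins the sulfine carbon to the methylene end, and O1-C6 joins the oxygen to the substituted alkene carbon. C5-S9 drops to a single bond, and C4-C6 drops to a single bond. The product `CC(C)[C@H:5]1[CH2:4][C@@:6](C)(CC#N)[O:1][S:9]1` holds a five-membered ring in which S9 and O1 are neighbours.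

The saddle point has the exo shape. It and the minima on both sides were optimised at B3LYP-D3(BJ)/def2-SVP in the gas phase, and each other level used here is a single point on those geometries. How high is the barrier at each level, what energy separates the two sides of the step, and how far apart do the values stand?

Unless the sentence names something else, read every energy as electronic energy at B3LYP-D3(BJ)/def2-SVP in the gas phase and every barrier as measured from the separated molecules. The step meets a 5.7 kcal/mol barrier at B3LYP-D3(BJ)/def2-SVP in the gas phase, in electronic energy, above the separated molecules. A first single point on the optimised structures gives a 16.0 kcal/mol barrier at B3LYP/6-31G(d)//B3LYP-D3(BJ)/def2-SVP in the gas phase, in electronic energy, above the separated molecules. A second single point on them yields a 6.2 kcal/mol barrier at B3LYP-D3(BJ)/6-31G(d)//B3LYP-D3(BJ)/def2-SVP in the gas phase, in electronic energy, above the separated molecules.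

Now the step as a whole, from the two reactants to the ring. The calculation arrives at a reaction energy of -47.7 kcal/mol at B3LYP-D3(BJ)/def2-SVP in the gas phase, in electronic energy, between the separate, relaxed molecules of the two sides. The first single point provides a reaction energy of -35.7 kcal/mol at B3LYP/6-31G(d)//B3LYP-D3(BJ)/def2-SVP in the gas phase, in electronic energy, between the separate, relaxed molecules of the two sides. The second single point provides a reaction energy of -46.4 kcal/mol at B3LYP-D3(BJ)/6-31G(d)//B3LYP-D3(BJ)/def2-SVP in the gas phase, in electronic energy, between the separate, relaxed molecules of the two sides.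

How far does each single-point barrier stand from the barrier at the level of the geometry? Set against B3LYP-D3(BJ)/def2-SVP, B3LYP/6-31G(d)//B3LYP-D3(BJ)/def2-SVP raises the barrier, counted from the separated molecules, by 10.3 kcal/mol; both barriers are in electronic energy in the gas phase. For the second single point, set against B3LYP-D3(BJ)/def2-SVP, B3LYP-D3(BJ)/6-31G(d)//B3LYP-D3(BJ)/def2-SVP moves the barrier, counted from the separated molecules, by 0.5 kcal/mol: the two values count as about the same; both barriers are in electronic energy in the gas phase. Outside that comparison, ωB97M-V/def2-TZVP, which benchmarks usually find more accurate, gives this step a barrier of 16.7 kcal/mol and a reaction energy of -38.8 kcal/mol on the same geometries.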